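One bond has to be made and two broken in `O=[C:6]([NH2:8])[C@H:2]1CO1>>C1O[CH2:2]1.O=[C:6]=[NH:8]`. C2-H8 forms, N8-H8 breaks and C6-C2 breaks. A carbon-hydrogen bond forms, a carbon-carbon bond breaks, a hydrogen-nitrogen bond breaks and a carbon-nitrogen single bond becomes a double bond: this step and the other members of its class, steps that start from one molecule, taken from two public data sets and computed anew, share this pattern of bonds. In the steps of one class the same bonds change and the same ones share an atom; the members have at most 9 non-hydrogen atoms. The reactant is an epoxide carrying a primary amide. Its three-membered ring holds an oxygen, a methylene carbon and C2, which is a stereocentre as drawn. C2 bears one hydrogen and the amide carbon C6. C6 carries a doubly bonded oxygen and the nitrogen N8. N8 has two hydrogens, and H8 is one of them. H8 passes from N8 to C2 in the same step that parts C6 from C2, and N8-C6 rises to a double bond. At the saddle point C2, C6, N8 and H8 form a ring of four atoms. Two molecules come out. One is oxirane itself, where C2 now bears two hydrogens, the former H8 among them, and is a stereocentre no more. The other is isocyanic acid, where C6 stands between its oxygen and N8 with a double bond to each, and N8 bears one hydrogen. Measured from the minimum at the reactant end of the path, the two barriers share one level, B3LYP-D3(BJ)/def2-SVP, which also gave geometries and harmonic frequencies; the gas counts as ideal, 1 atm, 298.15 K; in this class one molecule passes through the saddle point. Zero-point energy, thermal enthalpy and entropy all change on the way up; the first two changes, and minus the temperature times the third, make the electronic barrier a free energy of activation. For this step the calculation gives 87.4 kcal/mol in electronic energy and 81.4 kcal/mol in free energy: its correction is -6.0 kcal/mol. Taken alone the entropy term amounts to -0.8 kcal/mol; with one molecule, translation is kept and rotation nearly so, and what changes is vibration. Counted over 163 of the class's steps, the correction has a median of -5.2 kcal/mol; the middle four fifths reach from -7.4 kcal/mol to -3.5 kcal/mol; the step told here lies inside that range. With 5.2 kcal/mol taken off, the electronic barrier met the barrier in free energy within 2.2 kcal/mol in at least four of five counted steps; the same serves for a further step of the class. The rule's answer for this step is 82.2 kcal/mol, the calculated barrier 81.4 kcal/mol; they part by 0.8 kcal/mol: inside the margin.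

How often such an estimate holds was counted on some computed cases of the class; for further cases it may hold less often.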